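`C[C@H:3]1[CH:6]=[C:5](C=O)[CH2:7][C:8]1=[O:4]>>C/[CH:3]=[CH:6]/[C:5](C=O)=[CH2:7].[C-:8]#[O+:4]`

`C[Si](C)(C)[C:5]1=[CH:6][C@H:3](C)[C:8](=[O:4])[CH2:7]1>>C[Si](C)(C)[C:5](/[CH:6]=[CH:3]/C)=[CH2:7].[C-:8]#[O+:4]`

The two reactions shown share their class: either one, taken from left to right as drawn, is a cheletropic loss of carbon monoxide from a cyclic ketone to a diene.

A single group separates the two structures: C5 bears a formyl group in the formyl member and a trimethylsilyl group in the trimethylsilyl member. On the left-hand side of each reaction stands one molecule, a cyclic ketone with a five-membered ring that holds one carbon-carbon double bond. On the right-hand side stand two molecules, an open-chain diene and carbon monoxide. In both members the bonds C3-C8 and C7-C8 are gone on the right-hand side, and the ring with them. C8 and O4, the carbonyl carbon and its oxygen on the left-hand side, are the carbon monoxide on the right-hand side, and C8-O4 is drawn there as a triple bond. C6-C5 drops to a single bond. C3-C6 rises to a double bond, and so does C5-C7. C3, C6, C5 and C7 are the four carbons of the diene. C3 is a stereocentre on the left-hand side and a double-bond carbon on the right-hand side. The changed group stands on C5 on both sides, an atom whose bonds change: a ring carbon on the left-hand side, an inner carbon of the diene on the right-hand side. Of the two broken bonds, C7-C8 has one end on C7, a neighbour of C5, and C3-C8 has one end on C3, a neighbour of C6.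

What is compared throughout is the electronic reaction energy in the gas phase; lower means more negative or less positive, and a lower member is named only where the two differ by more than 1.0 kcal/mol; both reaction energies are defined alike: the difference between the separate, relaxed molecules of the two sides, with the left-hand side subtracted; structures are not part of the comparison: reactants and products are those optimised at B3LYP-D3(BJ)/def2-SVP for both levels.

The formyl member's reaction energy at B3LYP/def2-SVP amounts to 24.6 kcal/mol, the trimethylsilyl member's to 26.2 kcal/mol: a difference of 1.6 kcal/mol, and the formyl member lies lower.

At B3LYP-D3(BJ)/def2-SVP the formyl member shows a reaction energy of 28.5 kcal/mol, the trimethylsilyl member one of 29.3 kcal/mol: a difference of 0.8 kcal/mol, too close to call.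

Run the trimethylsilyl member's reaction forwards and the formyl member's backwards, on paper: the energy of that exchange is the trimethylsilyl member's reaction energy less the formyl member's.

On going from B3LYP/def2-SVP to B3LYP-D3(BJ)/def2-SVP the reaction energy of the formyl member shifts by +3.9 kcal/mol, the one of the trimethylsilyl member by +3.1 kcal/mol; that takes the difference from +1.6 kcal/mol to +0.8 kcal/mol: a change of 0.8 kcal/mol.

For 320 pairs from 264 reactions of the class, 0.2 kcal/mol is the median size of a difference's change, 3.9 kcal/mol that of a reaction energy's shift; in eight pairs out of ten the change is 0.4 kcal/mol or less; 192 pairs can be ranked at B3LYP/def2-SVP, and at B3LYP-D3(BJ)/def2-SVP the ranking is unchanged in 178, reversed in none and lost, as too close, in 14; this pair is part of that count.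

On a further pair from this class, take the difference at B3LYP-D3(BJ)/def2-SVP to be its value at B3LYP/def2-SVP: within 0.4 kcal/mol of that value eight times out of ten; in 178 of the 192 ranked pairs the lower member stays the same; one reaction energy alone shifts by 3.9 kcal/mol in the median, at least double the 0.2 kcal/mol of a difference; the counts compare one setting with the other and give no verdict on either level.

This pair: a change of 0.8 kcal/mol in the difference, outside the 0.4 kcal/mol that covers eight pairs in ten; the ranking that can be given at B3LYP/def2-SVP, with the formyl member lower, is too close to call at B3LYP-D3(BJ)/def2-SVP.

How often such an estimate holds was counted on some computed cases of the class; for further cases it may hold less often.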